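The groups on the reacting atoms can be read straight off the drawing: `[CH:4]#[N+:9][NH-:5].N#CC/[N:8]=[CH:6]/c1ccccc1>>N#CC[N:8]1[CH:4]=[N:9][NH:5][C@H:6]1c1ccccc1`. As drawn, from left to right, this step is a 1,3-dipolar cycloaddition of a nitrile imine to an imine.

On the left, `[CH:4]#[N+:9][NH-:5]` is a chain of three atoms: C4 carries one hydrogen and is triple-bonded to N9, which bears the formal plus charge, and N5 at the other end carries one hydrogen and the formal minus charge. The second molecule, `N#CC/[N:8]=[CH:6]/c1ccccc1`, is an imine with a double bond between N8 and C6. N8 carries a cyanomethyl group, a methylene bearing the cyano group, and C6 carries a phenyl group and one hydrogen. On the right, `N#CC[N:8]1[CH:4]=[N:9][NH:5][C@H:6]1c1ccccc1` is one uncharged molecule with a five-membered ring of N8, C4, N9, N5 and C6. Two bonds are new there: C4-N8 forms, joining the carbon end of the chain to the imine nitrogen, and N5-C6 forms, joining the nitrogen end to the imine carbon. No pair of bonded atoms comes apart: N8-C6 drops to a single bond, and C4-N9, triple on the left, is drawn double on the right. The formal charges on N9 and N5 are gone from the drawing. C6 bears four different groups in the ring and is drawn with a defined configuration.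

Reaction energies are differences between the separate, relaxed molecules of the two sides; only the level of the energy changes: the geometries are those of B3LYP-D3(BJ)/def2-SVP; the energies are electronic, in the gas phase. This step's reaction energy reads -55.3 kcal/mol at B3LYP-D3(BJ)/def2-SVP and -60.0 kcal/mol at ωB97M-V/def2-TZVP; that is a shift of -4.7 kcal/mol. Among the 49 steps counted for this class, the median shift is -3.0 kcal/mol and eight of ten fall between -4.9 kcal/mol and -1.7 kcal/mol; this step is among those counted and lies inside that span. Given a further step of the class, take 3.0 kcal/mol off the value at B3LYP-D3(BJ)/def2-SVP, and the result estimates its reaction energy at ωB97M-V/def2-TZVP, give or take 1.9 kcal/mol, that span's farthest reach from its median; it is the shift's spread that the margin measures: how near either level comes to the true value is another matter. This step by the rule: -55.3 kcal/mol less 3.0 kcal/mol comes to -58.3 kcal/mol, where ωB97M-V/def2-TZVP gives -60.0 kcal/mol, 1.7 kcal/mol away, inside the margin.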